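This case begins with a limited view. The forecaster saw the structures, the bonds that change, the level, the medium and what was asked, and it saw no number of the calculation. The reaction before it was this one: `C1COC([c:12]2[cH:7][cH:9][c:4]([O:5][CH2:1][CH:13]=[CH2:10])[cH:8][cH:2]2)O1>>C1COC([C:12]2=[CH:7][C@@H:9]([CH2:10][CH:13]=[CH2:1])[C:4](=[O:5])[CH:8]=[CH:2]2)O1`. The step drawn here, read from left to right, is a Claisen-type [3,3]-sigmatropic rearrangement of an allyl vinyl or allyl aryl ether, sulfide or amine.

The drawing can be read as follows. O5 is bonded to C4 of a benzene ring and to C1 of an allyl chain, whose far end is the alkene carbon C10. C9 stands next to C4 in the ring, and C12, opposite C4, bears a five-membered cyclic acetal. Two drawn changes define the step: C9-C10 forms and O5-C1 breaks. The atoms O5, C4, C9, C10, C13 and C1 make up the ring in which this happens. In the product, C4-O5 and C1-C13 rise to double bonds and C13-C10 drops to a single bond. Within the carbon ring, C7-C12 and C2-C8 rise to double bonds, while C9-C7, C9-C4, C4-C8 and C12-C2 drop to single bonds.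

The forecaster reasoned that the ring would have to give up its benzene character to reach the ketone. It reasoned that this penalty would put the barrier above that of a simple aliphatic allyl vinyl ether. The acetal on C12 was thought to have only a small effect on the barrier, perhaps a slight increase. The forecaster judged that nothing else in the molecule was strongly polarising, so the process should be fairly synchronous. The forecaster expected O5-C1 to be stretched at the transition state and C9-C10 to be a bit longer than it. The forecaster concluded that the transition state would be central rather than clearly early or late. It inferred its barrier from the ring penalty and the small effect of the acetal.

The saddle point of the calculation has a single imaginary frequency of 379i cm-1. Its shape is a chair: the six atoms of the ring in which the bonds form and break lie roughly as in the chair form of cyclohexane. The forming bond has a C9-C10 distance of 2.21 Å at the transition state, on the way to a C9-C10 distance of 1.56 Å at the product end of the path. The blind forecast of 2.25 Å for C9-C10 at the transition state is 0.04 Å longer than the calculated value and counts as a hit. The breaking bond starts from an O5-C1 distance of 1.42 Å at the reactant end of the path and stands at an O5-C1 distance of 2.12 Å at the transition state. The forecast of 2.05 Å for O5-C1 is 0.07 Å shorter than the calculated value and counts as a hit.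

The next question is how far each bond has travelled, and by bond order is meant the Wiberg bond order in the IAO basis, by charge the IAO charge, at B3LYP-D3(BJ)/def2-SVP. The two bonds of the drawing stand at a bond order of 0.37 for C9-C10 at the transition state and a bond order of 0.29 for O5-C1. The remaining bonds of the reacting ring carry a bond order of 1.45 for C4-O5, a bond order of 1.43 for C13-C10 and a bond order of 1.51 for C1-C13. Within the carbon ring the calculation has a bond order of 1.18 for C9-C4, a bond order of 1.18 for C4-C8 and a bond order of 1.26 for C9-C7. Beside them stand a bond order of 1.55 for C7-C12, a bond order of 1.25 for C12-C2 and a bond order of 1.61 for C2-C8. C9-C10 has made 39% of its change in bond order, and O5-C1 has made 69% of its change in bond order. On average the two forming and breaking bonds stand at 54% of their change in bond order, with a synchronicity of 0.72 at the transition state. By these changes in bond order, the process is less synchronous than the forecaster expected. As for the place of the saddle point on the path, the blind forecast that the transition state would be central holds: the saddle point is central. The path runs in one stage. O5-C1 is further along than C9-C10 at the transition state, and along the path O5-C1 changes before C9-C10. C9-C10 makes up 50% of the stretching of the two forming and breaking bonds in the imaginary mode, and O5-C1 makes up 50% of the stretching of the two forming and breaking bonds in the imaginary mode.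

The atoms of the breaking bond carry charges as well. The path takes O5 from a charge of -0.33 e on O5 at the reactant end of the path to a charge of -0.45 e on O5 at the transition state. It takes C1 from a charge of -0.04 e on C1 at the reactant end of the path to a charge of -0.15 e on C1 at the transition state.

The energies remain. For these, unless the sentence names something else, read every energy as electronic energy with zero-point energy at ωB97M-V/def2-TZVP on geometries from B3LYP-D3(BJ)/def2-SVP in the gas phase and every barrier as measured from the reactant at its lowest located minimum. The overall balance of the step is a reaction energy that comes to 7.0 kcal/mol in electronic energy with zero-point energy between the reactant and the product, each at its lowest located minimum at ωB97M-V/def2-TZVP//B3LYP-D3(BJ)/def2-SVP in the gas phase. The climb to the saddle point comes out as a barrier of 39.1 kcal/mol in electronic energy with zero-point energy above the reactant at its lowest located minimum at ωB97M-V/def2-TZVP//B3LYP-D3(BJ)/def2-SVP in the gas phase. The blind forecast of 33.0 kcal/mol for the barrier in electronic energy with zero-point energy above the reactant at its lowest located minimum at ωB97M-V/def2-TZVP//B3LYP-D3(BJ)/def2-SVP in the gas phase lies 6.1 kcal/mol under the calculated value.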